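Question: what does the step `C[C@@H:6]1[CH:3]=[C:1](C2CCCC2)[CH2:2][C:9](=O)[O:5]1>>C/[CH:6]=[CH:3]\[C:1](C1CCCC1)=[CH2:2].O=[C:9]=[O:5]` do to its bonds, and what sits at its reacting atoms?

The step drawn here, read from left to right, is a retro-hetero-Diels-Alder loss of carbon dioxide from a 3,6-dihydro-2-pyranone to a diene.

C6 is a stereocentre that carries a methyl group and one hydrogen and is bonded to the ring oxygen O5 and to C3. C3 carries one hydrogen and is doubly bonded to C1, which bears the cyclopentyl group. C2 is a methylene carbon between C1 and the carbonyl carbon C9, and C9 is also bonded to O5. The ring of the reactant is six-membered, with O5 as its one ring oxygen. Two bonds break: C2-C9 breaks and C6-O5 breaks. Carbon dioxide is made up of C9, O5 and the carbonyl oxygen, and O5-C9 rises to a double bond. In the hydrocarbon product, C2-C1 rises to a double bond, C3-C6 rises to a double bond, and C1-C3 drops to a single bond. C2 is a terminal methylene carbon in the diene, and the methyl group and C1 are drawn cis across C3-C6.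

Nothing was optimised in a solvent model: the gas-phase geometries are kept, and the energy in such a model is computed on them as they are; every barrier here is an electronic energy at B3LYP-D3(BJ)/def2-SVP; every barrier is taken from the reactant at its lowest located minimum.

From a conductor-like polarizable continuum model of acetonitrile to the SMD (solvation model based on density) continuum model of acetonitrile this step's barrier goes from 36.7 kcal/mol to 37.4 kcal/mol, and the shift is +0.7 kcal/mol.

Across the 493 steps counted in this class, this change of model moves the barrier by +0.7 kcal/mol in the median; +0.3 kcal/mol to +1.1 kcal/mol covers eight of ten steps; this step, itself counted, lies within that span.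

Should a further step of the class come up, add 0.7 kcal/mol to its barrier in the conductor-like model of acetonitrile to estimate the one in the SMD model of acetonitrile, in most cases within 0.4 kcal/mol (so far does the span reach from its median); the margin is on the shift alone, not on how true either model is; the margin of this class is larger than half of its median shift (0.4 kcal/mol against 0.7 kcal/mol): in eight of ten counted steps the barrier shifts the same way, by +0.3 kcal/mol at one end and +1.1 kcal/mol at the other.

For the step at hand, 36.7 kcal/mol plus 0.7 kcal/mol gives 37.4 kcal/mol, the very value computed in the SMD model of acetonitrile, to the tenth; the barrier in the conductor-like model of acetonitrile, left as it is, lies 0.7 kcal/mol from the value computed in the SMD model of acetonitrile.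

How often such an estimate holds was counted on some computed cases of the class; for further cases it may hold less often.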